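`O=[N+]([O-])[C:1]([CH2:3][CH2:8][CH:2]=[CH2:4])=[CH2:6]`

A nitro group sits on C1, which also holds the double bond to the methylene end C6, in the reaction as drawn: `O=[N+]([O-])[C:1]([CH2:3][CH2:8][CH:2]=[CH2:4])=[CH2:6]>>O=[N+]([O-])[C:1](=[CH2:3])[CH2:6][CH2:4][CH:2]=[CH2:8]`. The step drawn here, read from left to right, is a Cope rearrangement. The reactant is an open chain of six carbons with no ring, running C6, C1, C3, C8, C2, C4. The nitro group is its one substituent; its nitrogen carries a formal plus charge and one of its oxygens a formal minus charge. C1 bears no hydrogen, and its neighbours in the chain are C6 and C3. The second double bond lies at the other end of the chain, between C2, with one hydrogen, and the methylene end C4; these two atoms carry nothing beyond hydrogen and the chain. C3 and C8 are the two inner methylene carbons, joined to each other by a single bond, and each of them stands next to one double bond. All six chain carbons are reacting atoms, and the carbon-nitrogen bond lies outside the change. Between the two methylene ends, C4-C6 forms. C8-C3 breaks. C2-C8 rises to a double bond and C3-C1 rises to a double bond, while C4-C2 drops to a single bond and C1-C6 drops to a single bond. At the saddle point the reacting atoms form a ring of six atoms, in a boat shape. In the product C3 and C8 are the new methylene ends, C4 and C6 the new inner methylene carbons joined by the new bond, and C1 bears the nitro group and the double bond to C3. Its plain structure is that of the reactant, and the labels alone tell the two apart. Electronic energies in the gas phase, barriers from the reactant at its lowest located minimum; both levels on geometries from B3LYP-D3(BJ)/def2-SVP. 40.1 kcal/mol at M06-2X/def2-TZVP, 41.9 kcal/mol at ωB97M-V/def2-TZVP: this step's barrier moves by +1.8 kcal/mol between the two. Of its class 506 steps are computed alike: for them that move has a median of +2.2 kcal/mol, and eight of ten lie between +1.8 kcal/mol and +2.8 kcal/mol: this step lies at the lower edge of that span. In eight of ten or more of these steps the class's median, added to the barrier at M06-2X/def2-TZVP, gave the barrier at ωB97M-V/def2-TZVP to within 0.6 kcal/mol: on a next step of the class computed alike allow for that much. On this step itself 40.1 kcal/mol with the median added gives 42.3 kcal/mol, 0.4 kcal/mol from the 41.9 kcal/mol at ωB97M-V/def2-TZVP: within that allowance.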